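`N[C:9](=[O:4])[N:3]=[C:8]=[CH2:5]`

One bond has to be made here, C5-O4, and none has to be broken outright. The open chain `N[C:9](=[O:4])[N:3]=[C:8]=[CH2:5]` carries an amide-type oxygen, O4, at one end and a terminal methylene carbon, C5, at the other. Between them lie C9, N3 and C8. When O4 reaches C5, the chain becomes the cyclic `N[C:9]1=[N+:3]=[C-:8][CH2:5][O:4]1`.

The drawings show what goes along with that. C9-O4 drops to a single bond. C5-C8 drops to a single bond as well. C9-N3 rises to a double bond. In the product as drawn, N3 carries a formal positive charge and C8 a formal negative one, while the starting material is drawn with no formal charges at all. At the saddle point the reacting atoms form a ring of five atoms: O4, C9, N3, C8 and C5.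

For somebody who wants to plan with such a ring closure, two things are open. How high is the climb to the saddle point? And how does the answer depend on the level that is asked? To read what comes next, note the convention: energies are given in electronic energy at B3LYP-D3(BJ)/def2-SVP in the gas phase, unless something else is named, and a barrier is counted from the minimum at the reactant end of the path. The saddle point and the minima on both sides were optimised at that level, and every other level is a single point on those structures.

At the geometry's own level the ring closure has a 43.9 kcal/mol barrier in electronic energy above the minimum at the reactant end of the path at B3LYP-D3(BJ)/def2-SVP in the gas phase. The cyclic product comes with a reaction energy of 41.6 kcal/mol in electronic energy between the minima at the two ends of the path at B3LYP-D3(BJ)/def2-SVP in the gas phase.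

What happens when the dispersion correction is left off and the basis set stays? The calculation then gives a 44.4 kcal/mol barrier in electronic energy above the minimum at the reactant end of the path at B3LYP/def2-SVP//B3LYP-D3(BJ)/def2-SVP in the gas phase. Set against B3LYP-D3(BJ)/def2-SVP, B3LYP/def2-SVP//B3LYP-D3(BJ)/def2-SVP moves the barrier, counted from the minimum at the reactant end of the path, by 0.6 kcal/mol, which counts as about the same, both in electronic energy in the gas phase. The product end of the path shows a reaction energy of 42.2 kcal/mol in electronic energy between the minima at the two ends of the path at B3LYP/def2-SVP//B3LYP-D3(BJ)/def2-SVP in the gas phase.

Next comes a level that differs in both the functional and the basis set. Here the ring closure has a 43.6 kcal/mol barrier in electronic energy above the minimum at the reactant end of the path at M06-2X/def2-TZVP//B3LYP-D3(BJ)/def2-SVP in the gas phase, and the two ends of the path are separated by a reaction energy of 38.3 kcal/mol in electronic energy between the minima at the two ends of the path at M06-2X/def2-TZVP//B3LYP-D3(BJ)/def2-SVP in the gas phase. Set against B3LYP-D3(BJ)/def2-SVP, M06-2X/def2-TZVP//B3LYP-D3(BJ)/def2-SVP moves the barrier, counted from the minimum at the reactant end of the path, by 0.2 kcal/mol, which counts as about the same, both in electronic energy in the gas phase.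

The remaining level keeps that second basis set and changes the functional once again. What does it make of the same closure of O4 onto C5? The computed result is a 40.2 kcal/mol barrier in electronic energy above the minimum at the reactant end of the path at ωB97M-V/def2-TZVP//B3LYP-D3(BJ)/def2-SVP in the gas phase. For the cyclic product it finds a reaction energy of 35.7 kcal/mol in electronic energy between the minima at the two ends of the path at ωB97M-V/def2-TZVP//B3LYP-D3(BJ)/def2-SVP in the gas phase. Set against B3LYP-D3(BJ)/def2-SVP, ωB97M-V/def2-TZVP//B3LYP-D3(BJ)/def2-SVP lowers the barrier, counted from the minimum at the reactant end of the path, by 3.7 kcal/mol, both in electronic energy in the gas phase.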